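`N#C/[CH:3]=[CH:5]/[CH:7]=[CH2:4].C/[CH:6]=[CH:1]/C#N`

The forecaster reasoned that this step should be a cycloaddition in which two sigma bonds are made while pi bonds are only converted. The structures as drawn allow that reading. One reactant is a chain of four carbon atoms, C3, C5, C7 and C4, with a cyano group on C3 and a methylene end at C4. The other is an alkene, C6 and C1, with a methyl group on C6 and a cyano group on C1. In the product these six atoms make up a cyclohexene ring. The whole change is `N#C/[CH:3]=[CH:5]/[CH:7]=[CH2:4].C/[CH:6]=[CH:1]/C#N>>C[C@@H:6]1[C@@H:3](C#N)[CH:5]=[CH:7][CH2:4][C@H:1]1C#N`. C4-C1 forms and C3-C6 forms. C4-C7, C5-C3 and C1-C6 each drop to a single bond, and C7-C5 rises to a double bond. For the naming used below, partner A is `[CH2:4]=[CH:7]/[CH:5]=[CH:3]/C#N`, which bears C3, C4, C5 and C7, and partner B is `C/[CH:6]=[CH:1]/C#N`, which bears C1 and C6.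

On the height of the barrier, the forecaster argued that both molecules are electron-poor at their reacting ends. It reasoned that the electronic pairing between them would therefore be weak. A barrier near the upper end for cycloadditions of this type was expected.

On the geometry, the forecaster thought that the two new bonds should differ in length. It reasoned that C4 carries no substituent and that C1 carries the cyano group, so that C4-C1 would meet the least hindrance and the strongest polarization. This bond was expected to be the shorter of the two. The forecaster reasoned that C3 and C6 both carry substituents, so that C3-C6 would remain noticeably longer.

On the position of the transition state, the forecaster argued that a poor electronic pairing would require bond formation to proceed further before the top is reached. A transition state midway between reactants and product was expected.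

The calculation locates an endo transition state in which the reacting atoms form a ring of six atoms, and the path has a single stage. The motion across the top is characterised by a single imaginary frequency of 506i cm-1. Within that mode, C4-C1 makes up 55% of the stretching of the two forming bonds in the imaginary mode, and C3-C6 makes up 45% of the stretching of the two forming bonds in the imaginary mode.

The bond between the methylene end and the cyano-bearing alkene carbon comes up next. The optimised structure has a C4-C1 distance of 2.22 Å at the transition state, to be set beside a C4-C1 distance of 1.54 Å at the product end of the path. For this distance, the blind forecast of 2.15 Å for C4-C1 at the transition state came out 0.07 Å too short, which counts as a hit.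

The bond between the two substituted carbon atoms is the other one to examine. Here the saddle point shows a C3-C6 distance of 2.27 Å, against a C3-C6 distance of 1.55 Å at the product end of the path. The blind forecast of 2.45 Å for C3-C6 at the transition state came out 0.18 Å too long. Side by side, C4-C1 at the transition state, 2.22 Å, is shorter than C3-C6, 2.27 Å.

An energy needs a convention, stated once: barriers are counted from the separated molecules; unless something else is named they are given in electronic energy, in the gas phase, at ωB97M-V/def2-TZVP//B3LYP-D3(BJ)/def2-SVP. The geometry level allows the climb to be taken apart into contributions of the two molecules. In that analysis, the 20.7 kcal/mol of electronic energy to distort partner A, the 11.8 kcal/mol of electronic energy to distort partner B and the electronic interaction energy of -16.2 kcal/mol between them add up to the barrier of 16.3 kcal/mol in electronic energy above the separated molecules at B3LYP-D3(BJ)/def2-SVP in the gas phase. Between the two molecules, the electronic distortion energy of partner B at B3LYP-D3(BJ)/def2-SVP in the gas phase, 11.8 kcal/mol, is smaller than that of partner A, 20.7 kcal/mol. With the single-point energy on the same geometry, the climb comes out as a barrier of 21.7 kcal/mol in electronic energy above the separated molecules at ωB97M-V/def2-TZVP//B3LYP-D3(BJ)/def2-SVP in the gas phase. As to its height, the blind forecast of 27.0 kcal/mol for the barrier in electronic energy above the separated molecules at ωB97M-V/def2-TZVP//B3LYP-D3(BJ)/def2-SVP in the gas phase came out 5.3 kcal/mol too high. The ring closure ends with a -42.2 kcal/mol reaction energy in electronic energy between the separate, relaxed molecules of the two sides at ωB97M-V/def2-TZVP//B3LYP-D3(BJ)/def2-SVP in the gas phase.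

What remains is how much of the bonding change has taken place at the top. A definition is required for this: charges are IAO charges and bond orders are Wiberg bond orders in the IAO basis, at B3LYP-D3(BJ)/def2-SVP. Among the new bonds, the bond order of C4-C1 at the transition state, 0.36, and that of C3-C6, 0.34, are about the same. The bonds of the former pi systems appear as C4-C7 with a bond order of 1.47 at the transition state, C5-C3 with a bond order of 1.42 and C1-C6 with a bond order of 1.42. The bond that becomes the ring's double bond appears as C7-C5 with a bond order of 1.42. Charge exchange between the molecules is described by a net charge of 0.01 e on partner A at the transition state and a net charge of -0.01 e on partner B at the transition state. Expressed as progress, on average the two forming bonds stand at 36% of their change in bond order at the transition state. On the location of the saddle point along the path, the blind forecast that the transition state would be central does not hold: this is an early transition state.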